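A bromine atom and a formyl group share one carbon in the reactant `Br[C:9](=[CH2:7])[CH:3]=[O:1]`, and the reactant `C1[CH:2]=[CH:5]1` is a three-membered ring holding one carbon-carbon double bond; the step as drawn is `Br[C:9](=[CH2:7])[CH:3]=[O:1].C1[CH:2]=[CH:5]1>>Br[C:9]1=[CH:3][O:1][C@H:5]2C[C@H:2]2[CH2:7]1`. As drawn, from left to right, this step is a hetero-Diels-Alder reaction of a heterodiene with an alkene.

In the heterodiene, the chain of four atoms runs C7, C9, C3, O1. C7 is a terminal methylene carbon doubly bonded to C9. C9 bears the bromine and is singly bonded to C3. C3 bears one hydrogen and is doubly bonded to O1, the carbonyl oxygen. Of these four atoms, C9 alone carries a substituent other than hydrogen. In the alkene, C2 and C5 are the two doubly bonded ring carbons; each bears one hydrogen, and both are joined to the unlabelled methylene carbon that closes the three-membered ring. That methylene carbon takes part in no bond change.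

Two bonds form: C7-C2 and O1-C5. Each end of the heterodiene attaches to one alkene carbon. C7-C9 drops to a single bond, C3-O1 drops to a single bond, and C2-C5 drops to a single bond, while C9-C3 rises to a double bond. At the saddle point the reacting atoms form a ring of six atoms, in an endo arrangement. The product holds a new six-membered ring with O1 as its one oxygen, fused to the three-membered ring along C2-C5; C5 now bears O1, C2 bears C7, and C9 still bears the bromine.

Electronic energies in the gas phase, barriers from the separated molecules; both levels on geometries from B3LYP-D3(BJ)/def2-SVP. From M06-2X/def2-TZVP to ωB97M-V/def2-TZVP this step's barrier goes from 10.7 kcal/mol to 10.9 kcal/mol: by +0.2 kcal/mol. The 153 steps of its class computed alike show +0.4 kcal/mol in the median for that change, eight of ten between 0.0 kcal/mol and +0.8 kcal/mol: this step lies inside that span. The class's median move, +0.4 kcal/mol, is small: what counts on a next step of this class computed alike is the allowance: the barrier at M06-2X/def2-TZVP with the median added came within 0.4 kcal/mol of the barrier at ωB97M-V/def2-TZVP in eight of ten or more of these steps. On this step itself 10.7 kcal/mol with the median added gives 11.1 kcal/mol, 0.2 kcal/mol from the 10.9 kcal/mol at ωB97M-V/def2-TZVP: within that allowance.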